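When `O=C=CBr` meets `O=CCC(F)F` and a four-membered lactone forms, how high is the barrier on the path to each ring isomer, and what differs between their transition states?

Start from the structures as drawn. In the ketene `O=[C:5]=[CH:1]Br`, C1 bears the bromine and one hydrogen and is double-bonded to C5, which in turn carries the ketene oxygen. In the aldehyde `FC(F)C[CH:7]=[O:6]`, C7 bears one hydrogen and the difluoroethyl chain and is double-bonded to O6. The two fluorines of the chain stand on its terminal carbon, two bonds away from C7.

Both paths run through the same bond changes: C1-C7 forms, C5-O6 forms, C1-C5 drops to a single bond and C7-O6 drops to a single bond. The ring then holds C1, C5, O6 and C7, with the former ketene oxygen left as the carbonyl oxygen on C5. The reaction to the cis lactone is `O=[C:5]=[CH:1]Br.FC(F)C[CH:7]=[O:6]>>O=[C:5]1[C@H:1](Br)[C@H:7](CC(F)F)[O:6]1`, and the one to the trans lactone is `O=[C:5]=[CH:1]Br.FC(F)C[CH:7]=[O:6]>>O=[C:5]1[C@@H:1](Br)[C@H:7](CC(F)F)[O:6]1`. Their products, `O=[C:5]1[O:6][C@@H:7](CC(F)F)[C@H:1]1Br` and `O=[C:5]1[O:6][C@@H:7](CC(F)F)[C@@H:1]1Br`, differ in the configuration at C1 alone. The fork goes by these two names: the cis lactone path and the trans lactone path.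

The forecaster pictured O6 approaching C5 with C1 and C7 drawing together more slowly. It reasoned that the bromine on C1 would then point either over the chain on C7 or over the hydrogen on C7. The forecaster thought that bromine over the chain would keep the ketene oxygen clear of the lone pairs on O6 and would lead to the cis lactone. It argued that the trans arrangement would force the ketene to tilt, and that this tilt would bring its oxygen close to O6 at the expense of the contact between O6 and C5. The forecaster judged that the chain could rotate its fluorinated carbon away from the forming ring, and that bromine would tolerate a close contact with it. The forecaster expected that the cis lactone path would have the lower barrier. It guessed a figure for the gap as well.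

Unless something else is named, an energy here is an electronic energy at ωB97M-V/def2-TZVP on geometries from B3LYP-D3(BJ)/def2-SVP in the gas phase, and a barrier is counted from the separated molecules. On the direction of the gap, the blind forecast that the cis lactone path would have the lower barrier holds: the barrier in electronic energy above the separated molecules at ωB97M-V/def2-TZVP//B3LYP-D3(BJ)/def2-SVP in the gas phase on the trans lactone path, 20.3 kcal/mol, is higher than that on the cis lactone path, 18.5 kcal/mol. The blind forecast of 1.5 kcal/mol for the gap by which the cis lactone path would lie below the other, both barriers taken in electronic energy above the separated molecules at ωB97M-V/def2-TZVP//B3LYP-D3(BJ)/def2-SVP in the gas phase, came out 0.3 kcal/mol too small, which counts as a hit.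

Side by side, the barrier in electronic energy above the separated molecules at ωB97M-V/def2-TZVP//B3LYP-D3(BJ)/def2-SVP in the gas phase of the cis lactone path lies 1.8 kcal/mol below that of the trans lactone path. The cis lactone path is favoured over the trans lactone path, of the paths computed. For comparison, the barrier in electronic energy above the separated molecules at B3LYP-D3(BJ)/def2-SVP in the gas phase on the trans lactone path, 14.7 kcal/mol, and that on the cis lactone path, 14.2 kcal/mol, are about the same. On the product side of both paths, the reaction energy in electronic energy between the separate, relaxed molecules of the two sides at ωB97M-V/def2-TZVP//B3LYP-D3(BJ)/def2-SVP in the gas phase on the trans lactone path, -37.1 kcal/mol, and that on the cis lactone path, -37.5 kcal/mol, are about the same.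

Next come the transition states themselves, where the same four bonds are changing on both paths. By bond order is meant the Wiberg bond order in the IAO basis, by charge the IAO charge, at B3LYP-D3(BJ)/def2-SVP. The transition state is early in both paths. The two paths are about the same in the mean share of their change in bond order that the two forming bonds have made, the charge on C1 and the charge on C5, all at the transition state.

Two further quantities remain to be set side by side: the synchronicity and the charges on the two aldehyde atoms, C7 and O6. For the first of these, the synchronicity at the transition state of the cis lactone path, 0.87, is larger than that at the transition state of the trans lactone path, 0.76. The aldehyde carbon comes to 0.24 e on C7 at the transition state of the cis lactone path, beside 0.22 e on C7 at the transition state of the trans lactone path. At the aldehyde oxygen, the charge on O6 at the transition state of the cis lactone path, -0.39 e, is more negative than that at the transition state of the trans lactone path, -0.34 e.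

Does the charge on O6 at the transition state go along with the barrier here?

In this pair the lower barrier in electronic energy above the separated molecules at ωB97M-V/def2-TZVP//B3LYP-D3(BJ)/def2-SVP in the gas phase goes with the more negative charge on O6 at the transition state.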